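A: In `c1ccc2c(n[n:6]cc2c1)NNC(CCN1CCN(C)CC1)=O.C[CH2:2][Br:7]>>c1(n[n+:6]([CH2:2]C)cc2c1cccc2)NNC(=O)CCN1CCN(C)CC1.[Br-:7]`, N6-C2 has to form and C2-Br7 has to break.

B: Does anything else change between the two sides?

A: Nothing else in the drawn structures. The fused rings, the chain and its terminal ring appear unchanged on both sides. The reactants carry no formal charge. On the product side, N6 bears a positive formal charge and Br7 appears as bromide. The change drawn is a substitution of halide by a pyridine-type nitrogen.

B: What stands around the reacting atoms?

A: C2 is a methylene carbon bearing Br7 and a methyl group. N6 belongs to a six-membered ring with two adjacent nitrogens, fused to a benzene ring. One neighbour of N6 is a ring carbon bearing hydrogen. The other is the second ring nitrogen, and that nitrogen is bonded to the ring carbon carrying the chain. The chain holds two linked nitrogens, a carbonyl group and a saturated six-membered ring with two further nitrogens.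

B: How are N6, C2 and Br7 arranged at the transition state?

A: The optimised structure has an angle N6-C2-Br7 of 164° at the saddle point.

B: And how long are the two bonds there?

A: The saddle point shows N6-C2 of length 1.99 Å and C2-Br7 at 2.51 Å in the transition state. Beside those stand C2-Br7 at 1.96 Å in the path's first minimum and N6-C2 at 1.49 Å at the end of the path.

B: How much bond is there in each at the transition state?

A: Here Wiberg bond orders and charges are those of GFN2-xTB. The calculation gives N6-C2 with a bond order of 0.33 at the saddle and C2-Br7 with a bond order of 0.54.

B: Which partner gives electrons?

A: The substrate has given up charge at the saddle point, and the bromoethane has taken up charge at the saddle point.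

B: Then how high is the step?

A: The source of both energies and geometries is OrbMol v2, a neural network potential. For the height, barriers start from the isolated molecules, in gas-phase electronic energy, if nothing else is said.

B: And the figure itself?

A: The computation shows a barrier that comes to 22.2 kcal/mol. The path was followed from a single initial conformer. The potential approximates ωB97M-V/def2-TZVPD.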